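`C/[N:9]=[N+:1](\C)[N-:4]C(=O)C(F)F.[CH:8]#[CH:2]`

Two bonds have to be made here: N9-C8 forms at one end of a chain of three nitrogen atoms, and N4-C2 forms at the other end. In the same step, N9-N1 drops to a single bond and C8-C2 drops to a double bond. As drawn, no bond is lost outright. The whole change is `C/[N:9]=[N+:1](\C)[N-:4]C(=O)C(F)F.[CH:8]#[CH:2]>>C[N:9]1[N:1](C)[N:4](C(=O)C(F)F)[CH:2]=[CH:8]1`.

The nitrogen partner is `C/N=[N+](\C)[N-]C(=O)C(F)F`, with labels `C/[N:9]=[N+:1](\C)[N-:4]C(=O)C(F)F`. Its chain runs from N9 through N1 to N4. N9 bears a methyl group and carries no formal charge. N1, the middle atom, bears the second methyl group and the formal positive charge. N4 bears the formal negative charge and a difluoroacetyl group, attached through the carbonyl carbon; the carbon beyond the carbonyl holds two fluorine atoms and one hydrogen atom. The carbon partner is ethyne, `C#C`, labelled `[CH:8]#[CH:2]`. C8 and C2 each hold one hydrogen atom and no other substituent. As drawn, the two carbons differ in their labels alone: C8 is the one that meets N9, and C2 the one that meets N4.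

The product is `CN1C=CN(C(=O)C(F)F)N1C`, labelled `C[N:9]1[N:1](C)[N:4](C(=O)C(F)F)[CH:2]=[CH:8]1`. It is a five-membered ring of three nitrogen atoms and two carbon atoms, and no formal charge remains in it. Around the ring the atoms run N9, N1, N4, C2, C8. The two methyl groups end up on the neighbouring ring atoms N9 and N1. The difluoroacetyl group remains on N4, which now stands next to C2. The two ring carbons keep their hydrogen atoms and share the one double bond of the ring.

For this reaction's class there is a card, counted over 36 reactions that we computed ourselves; as drawn, each is a 1,3-dipolar cycloaddition of an azimine to an alkyne, and each has a path that joins its two ends; all of them pair an azimine with an internal alkyne or ethyne; this reaction, of which the same holds, is not among them. A barrier counts from the separated molecules; all energies are electronic, at ωB97M-V/def2-TZVP//B3LYP-D3(BJ)/def2-SVP in the gas phase. The card's median barrier, 13.7 kcal/mol, serves as the estimate for this reaction; eight of ten of the card's barriers lie between 8.0 kcal/mol and 21.5 kcal/mol. Tried on its own members, each left out in turn, the median of the others misses the calculated barrier by 3.5 kcal/mol on the mean; 53% of these estimates lie within two kcal/mol. Calculated, this reaction's barrier is 12.1 kcal/mol. That lies inside the span of the card's middle eight tenths. The estimate is 1.6 kcal/mol too high; this miss is smaller than the card's mean error, 3.5 kcal/mol. At the saddle point, for N9-C8 the card's middle eight tenths run from 2.08 Å to 2.20 Å; the median of all, 2.16 Å, is the estimate; the calculated length, 2.10 Å, lies 0.06 Å from it; for N4-C2 the card's middle eight tenths run from 2.12 Å to 2.22 Å; the median of all, 2.19 Å, is the estimate; the calculated length, 2.19 Å, lies 0.00 Å from it. To within 0.03 Å the estimate makes the two forming bonds equally long, whereas the calculation has N4-C2 as the longer. Judged by how far the bond changes have come, the transition state is early.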